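What would somebody think on seeing `C[NH:6][CH:7](O)[NH:4][CH:3]=O` beside `[H]/[N:4]=[CH:7]\O` and `C[NH:6][CH:3]=O`? The forecaster pictured an acyl shift joined to a fragmentation. The forecaster reasoned that N6 would act as the nucleophile toward the formyl carbon C3.

Which bonds change? Read off the drawn structures, N6-C3 forms, N4-C3 breaks and C7-N6 breaks. The four reacting atoms N6, C7, N4 and C3 make up a ring of four at the transition state. One molecule stands on the reactant side and two stand on the product side.

How high did the forecaster think the barrier would be? It reasoned that a four-membered arrangement would align the lone pairs poorly with the changing bonds, so the barrier should be high. The forecaster thought that the hydroxyl group on C7 would help by pushing electron density toward the developing double bond. The forecaster thought that the methyl group on N6 would add somewhat to the nucleophilicity of that nitrogen. Against this, the forecaster judged the carbonyl carbon a moderate electrophile, and it judged N4 a poor leaving group.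

What geometry did it picture? The forecaster reasoned that the carbonyl carbon would have to be pyramidalised before the amide bond could give way, so the attack of N6 on C3 should be substantially advanced. The forecaster expected C7-N6 to be considerably stretched but still unbroken. With formation well along and cleavage partly done, the forecaster expected a central transition state.

What does the saddle point look like in the calculation? It shows lengths of 1.56 Å for N6-C3 and 2.02 Å for N4-C3 and 1.76 Å for C7-N6 at the transition state. Of the two breaking bonds, N4-C3 at the transition state, 2.02 Å, is longer than C7-N6, 1.76 Å.

How far has each bond changed? A word on definitions comes before that: charges are IAO charges and bond orders are Wiberg bond orders in the IAO basis, at B3LYP-D3(BJ)/def2-SVP on the data set's geometries. The calculation gives an N6-C3 bond order of 0.79 at the transition state, and the bond order of C7-N6 at the transition state, 0.56, is larger than that of N4-C3, 0.37. The fourth side of the ring has a C7-N4 bond order of 1.30 at the transition state. On the shares of change: N6-C3 has made 63% of its change in bond order, N4-C3 has made 69% of its change in bond order, and C7-N6 has made 45% of its change in bond order. For the set as a whole, on average the three forming and breaking bonds stand at 59% of their change in bond order, and the calculation gives a synchronicity of 0.88 at the transition state.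

Where does the charge sit in the ring? The calculation gives a charge of -0.62 e on N4 at the transition state and a charge of -0.25 e on N6. The two carbon atoms carry a charge of 0.32 e on C3 and a charge of 0.30 e on C7.

How high is the barrier? A convention is needed for that: unless something else is named, an energy here is an electronic energy at B3LYP-D3/TZVP in the gas phase, and a barrier is counted from the reactant as the data set optimised it on its own. The energies are the RGD1 data set's own, at B3LYP-D3/TZVP; the set assigned the saddle point to this reaction with a trained classifier and reports no path followed from it at a DFT level; bond orders and charges are ours, at B3LYP-D3(BJ)/def2-SVP on the data set's geometries. The calculation gives a 54.9 kcal/mol barrier in electronic energy at B3LYP-D3/TZVP in the gas phase (above the reactant as the data set optimised it on its own). For the two sides it gives a reaction energy of 11.7 kcal/mol in electronic energy at B3LYP-D3/TZVP in the gas phase (between the molecules of the two sides, each as the data set optimised it on its own). For the way back it gives a 43.1 kcal/mol reverse barrier in electronic energy at B3LYP-D3/TZVP in the gas phase (above the separate products, each as the data set optimised it on its own).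

What became of each guess? On the energy, the blind forecast of 43.0 kcal/mol for the barrier in electronic energy at B3LYP-D3/TZVP in the gas phase (above the reactant as the data set optimised it on its own) came out 11.9 kcal/mol too low. On the forming bond, the blind forecast of 1.70 Å for N6-C3 at the transition state came out 0.14 Å too long, which counts as a hit. On the breaking bond at C7, the forecast of 2.05 Å for C7-N6 came out 0.29 Å too long. On the place of the saddle point, the blind forecast that the transition state would be central holds: the saddle point is central.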